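`COc1ccccc1C[CH2:5][C:6](=O)[CH:9]=[N+:8]=[N-:3]`

Take the bonds to be made and broken, C5-C9, C5-C6 and C9-N8, and find their atoms in the reaction as drawn: `COc1ccccc1C[CH2:5][C:6](=O)[CH:9]=[N+:8]=[N-:3]>>COc1ccccc1C[CH2:5][CH:9]=[C:6]=O.[N:8]#[N:3]`. The step drawn here, read from left to right, is a Wolff rearrangement.

What is the molecule on the left? It is a diazo ketone. A benzene ring carries a methoxy group and, on the neighbouring ring carbon, a chain of two methylene carbons, the second of which is C5. C5 is bonded to C6, the carbonyl carbon, and C6 is bonded to C9. C9 bears one hydrogen and the diazo group, with N8 attached to C9 and N3 at the end of the group. As drawn, N8 carries a formal positive charge and N3 a formal negative charge. The benzene ring, the methoxy group and the methylene carbon next to the ring are drawn alike on both sides, and so is the carbon-oxygen double bond at C6.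

Now take the changes bond by bond. Which bond is made? C5-C9 forms, joining the methylene carbon to the carbon that bore the diazo group. Which bonds are lost? C5-C6 breaks, which parts that same methylene carbon from the carbonyl carbon. C9-N8 breaks as well, which parts the two nitrogen atoms from the carbon skeleton. Two further bonds change their order: C6-C9 rises to a double bond, and N8-N3 rises to a triple bond.

What is new on the right? The organic product is a ketene, in which C6 bears its oxygen and a double bond to C9, while C9 bears C5 and its hydrogen. Beside it stands a nitrogen molecule, made of N8 and N3.

In this class one molecule passes through the saddle point; level, geometries and harmonic frequencies: B3LYP-D3(BJ)/def2-SVP; an ideal gas, 298.15 K, 1 atm; barriers count from the reactant at its lowest located minimum. A Gibbs free energy of activation adds to the electronic barrier the changes in zero-point energy, thermal enthalpy and, times minus the temperature, entropy. 44.6 kcal/mol in electronic energy, 41.2 kcal/mol in free energy: a correction of -3.4 kcal/mol. By itself the entropy term is -0.5 kcal/mol: on one molecule's way to the saddle point, translation and nearly all rotation stay as they were. 104 reactions of the class are counted: their median correction is -4.9 kcal/mol, and four of five run from -5.6 kcal/mol to -3.6 kcal/mol; here it lies over that range. Among these reactions a correction of -4.9 kcal/mol brought the electronic barrier to the one in free energy, within a margin of 1.3 kcal/mol, in at least four cases in five. 44.6 kcal/mol less 4.9 kcal/mol leaves 39.7 kcal/mol; computed: 41.2 kcal/mol; the gap, 1.5 kcal/mol, lies outside the margin. This step's electronic barrier is better taken from ωB97M-V/def2-TZVP, which on the same geometries gives 35.8 kcal/mol.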